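The question is which bonds change between the labelled atoms in `C/[N:5]=[C:1](\c1cccnc1)[O:8][C:3](C)=O>>C[N:5]([C:1](c1cccnc1)=[O:8])[C:3](C)=O`, and how high the barrier of this step stands. As drawn, from left to right, this step is a Mumm rearrangement.

N5-C3 has to be made and O8-C3 has to be broken. In the same step, C1-O8 rises to a double bond and C1-N5 drops to a single bond. That makes one bond formed, one broken and two that change order, all among the four labelled atoms N5, C1, O8 and C3.

The reactant is built on C1, a carbon with no hydrogen. It has a double bond to N5, a single bond to O8 and a bond to a six-membered pyridine ring, joined through a ring carbon two bonds away from the ring nitrogen. N5 carries a methyl group besides its double bond to C1. O8 links C1 to C3, and C3 is the carbonyl carbon of an acetyl group: besides O8 it bears a methyl group and a double-bonded oxygen. Reactant and product are isomers, neither has a formal charge, and no atom enters or leaves. The pyridine ring, both methyl groups and the carbonyl oxygen on C3 keep their bonds on both sides of the arrow.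

The product is an imide. New in it are the N5-C3 bond and the carbonyl at C1: N5 now bears the methyl group, C1 and C3, and O8 is bonded to C1 alone.

Barriers from the reactant at its lowest located minimum, in electronic energy, in the gas phase, on geometries optimised at B3LYP-D3(BJ)/def2-SVP. The barrier of this step: 17.2 kcal/mol at B3LYP-D3(BJ)/def2-SVP; 17.6 kcal/mol at B3LYP-D3(BJ)/def2-TZVP; the move, +0.4 kcal/mol. The class's own record, 51 steps computed alike: a median move of 0.0 kcal/mol, eight of ten from -0.5 kcal/mol to +0.5 kcal/mol: this step lies inside that span. A small median move, 0.0 kcal/mol: what counts on a next step of this class computed alike is the allowance, 0.5 kcal/mol around the barrier at B3LYP-D3(BJ)/def2-SVP with the median added: it held in eight of ten or more of these steps. On this step itself 17.2 kcal/mol with the median added gives 17.2 kcal/mol, 0.4 kcal/mol from the 17.6 kcal/mol at B3LYP-D3(BJ)/def2-TZVP: within that allowance; without the median added the miss is 0.4 kcal/mol; this step is itself among the 51 steps counted.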